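The ring in which the bonds change holds six atoms at the saddle point of the rearrangement `C/[CH:2]=[CH:9]/[CH2:8][O:6]/[CH:3]=[CH:5]\c1ccoc1>>C[C@@H:2]([CH:9]=[CH2:8])[C@H:5](c1ccoc1)[CH:3]=[O:6]`: C2, C9, C8, O6, C3 and C5, arranged as a chair. The reactant is an allyl vinyl ether. O6 joins C8, the methylene end of a butenyl chain, to C3, the oxygen-bearing end of a vinyl unit. Along the chain, C8 is bonded to C9, C9 carries a double bond to C2, and C2 bears the methyl group; the methyl group and C8 stand trans across that double bond. On the other side of the oxygen, C3 carries a double bond to C5, and C5 bears the furan ring, with O6 and the furan ring cis across the double bond. The atoms C2 and C5 are the two ends of an open chain of six atoms, and they are unbonded in the reactant. Reading the two structures, C5-C2 forms and O6-C8 breaks, so the chain is joined at its ends and cut at its middle bond. The double bonds move along the chain. C3-O6 rises to a double bond, which makes C3 an aldehyde carbon, and C8-C9 rises to a double bond, which leaves C8 as the methylene end of a terminal vinyl group. In the product, C5 carries the furan ring, the aldehyde group, one hydrogen and C2, while C2 carries the methyl group, the vinyl group, one hydrogen and C5. Both are stereocentres as drawn. The furan ring and the methyl group stand outside the reacting atoms, and none of their bonds changes. How high is the barrier of this step?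

Each number in a solvent rests on single points at the gas-phase geometries, in electronic energy at B3LYP-D3(BJ)/def2-SVP, and is set against the gas phase; the barrier is counted from the minimum at the reactant end of the path; up to 0.5 kcal/mol counts as about the same. The calculation gives a barrier of 23.7 kcal/mol in the gas phase. The conductor-like model lowers the barrier by 0.4 kcal/mol in acetonitrile and lowers it by 0.2 kcal/mol in toluene: both count as about the same as in the gas phase. SMD raises the barrier by 0.4 kcal/mol in acetonitrile and raises it by 0.4 kcal/mol in toluene: both count as about the same as in the gas phase. Between the conductor-like model and SMD the barrier differs most for acetonitrile: by 0.8 kcal/mol, SMD's being the higher. By charge is meant the IAO charge. The labelled atoms are C2, C9 and C8 of the butenyl chain, O6, and C3 and C5 of the vinyl unit; at them C5-C2 forms, O6-C8 breaks, C3-O6 rises to a double bond, C8-C9 rises to a double bond, C5-C3 drops to a single bond and C9-C2 drops to a single bond. The labelled atoms bear 0.23 e more charge, whatever its sign, at the transition state than at the reactant end of the path. Of every 100 steps computed alike whose labelled atoms bear over 0.10 e more charge, signs aside, at the transition state, acetonitrile in the conductor-like model lowers the barrier in 64, leaves it about the same in 20 and raises it in 16: this step is one of the 20 with about the same barrier; in SMD acetonitrile leaves this step's barrier about the same.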